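Let us start with what is drawn. On one side we have `CC(=O)[C:7]#[N+:8][O-:1]`: C7 carries an acetyl group, N8 bears the formal positive charge and O1 the negative one. On the other side stands `CC(=O)N(C)[CH:6]=[CH2:3]`: C6 is bonded to the nitrogen of an N-methyl acetamide group, and C3 is a plain methylene end. The product is `CC(=O)N(C)[C@@H:6]1[O:1][N:8]=[C:7](C(C)=O)[CH2:3]1`, a five-membered ring as drawn. To get there, C7-C3 forms and O1-C6 forms, and the acetyl group stays on C7.

What would one say with the structures alone? The forecaster reasoned that the acetyl group pulls density out of the three-atom partner and that its carbon end should be the electrophilic site. It reasoned that the amide nitrogen pushes density into the alkene, so that the methylene end should be the nucleophilic one. The forecaster thought this pairing narrows the frontier gap, so it expected a barrier below that of an unactivated pair. It still expected a real climb, because both partners would have to distort and the alkene would give up its conjugation with the nitrogen lone pair. For the reaction energy, the forecaster argued that two pi bonds are traded for two sigma bonds, and it expected the remaining double bond to stay conjugated with the acetyl group.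

Now we need energies, so we fix the convention: unless something else is named, an energy here is an electronic energy at ωB97M-V/def2-TZVP on geometries from B3LYP-D3(BJ)/def2-SVP in the gas phase, and a barrier is counted from the separated molecules. For this saddle point we write on the board a barrier in electronic energy above the separated molecules at ωB97M-V/def2-TZVP//B3LYP-D3(BJ)/def2-SVP in the gas phase that comes to 6.3 kcal/mol. On the height of the climb, the blind forecast of 9.0 kcal/mol for the barrier in electronic energy above the separated molecules at ωB97M-V/def2-TZVP//B3LYP-D3(BJ)/def2-SVP in the gas phase lies 2.7 kcal/mol over the calculated value. The other side of the ledger is a reaction energy in electronic energy between the separate, relaxed molecules of the two sides at ωB97M-V/def2-TZVP//B3LYP-D3(BJ)/def2-SVP in the gas phase that comes to -53.3 kcal/mol. The blind forecast of -48.0 kcal/mol for the reaction energy in electronic energy between the separate, relaxed molecules of the two sides at ωB97M-V/def2-TZVP//B3LYP-D3(BJ)/def2-SVP in the gas phase lies 5.3 kcal/mol over the calculated value.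

From where do we count? The two partners form a complex on the way in, and from that zero the calculation finds a barrier in electronic energy above the complex of the two partners at ωB97M-V/def2-TZVP//B3LYP-D3(BJ)/def2-SVP in the gas phase that comes to 12.3 kcal/mol. At the geometry's own level, counted from the complex of the two partners the barrier in electronic energy at B3LYP-D3(BJ)/def2-SVP in the gas phase is 8.5 kcal/mol higher than counted from the separated molecules. Keep basis-set superposition in mind: with a double-zeta basis, partners that sit close use each other's basis functions, so the complex and the saddle point both come out a few kcal/mol too low relative to the separated molecules.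

Next we keep the geometries and change the level: the barrier in electronic energy above the separated molecules in the gas phase, always with the saddle point and the minima on both sides as optimised at B3LYP-D3(BJ)/def2-SVP, comes to 0.7 kcal/mol at B3LYP-D3(BJ)/def2-SVP, -0.7 kcal/mol at B3LYP-D3(BJ)/6-31G(d), 7.5 kcal/mol at M06-2X/def2-TZVP, 7.5 kcal/mol at ωB97X-D/def2-TZVP and 6.3 kcal/mol at ωB97M-V/def2-TZVP. As a shift, set against B3LYP-D3(BJ)/def2-SVP, M06-2X/def2-TZVP//B3LYP-D3(BJ)/def2-SVP raises the barrier, counted from the separated molecules, by 6.8 kcal/mol, both in electronic energy in the gas phase. With the other double-zeta basis, set against B3LYP-D3(BJ)/def2-SVP, B3LYP-D3(BJ)/6-31G(d)//B3LYP-D3(BJ)/def2-SVP lowers the barrier, counted from the separated molecules, by 1.4 kcal/mol, both in electronic energy in the gas phase.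

The medium comes at the end of our list. For the polar continuum, going from the gas phase to the SMD (solvation model based on density) continuum model of acetonitrile at B3LYP-D3(BJ)/def2-SVP, in electronic energy, raises the barrier, counted from the separated molecules, by 2.0 kcal/mol. For the other solvent, going from the gas phase to the SMD (solvation model based on density) continuum model of toluene at B3LYP-D3(BJ)/def2-SVP, in electronic energy, raises the barrier, counted from the separated molecules, by 1.7 kcal/mol.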